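`C=CC[N+:1](=[CH2:8])[O-:6].C[C:2](C=O)=[CH2:3]`

Start with the ring of atoms in which the bonds change: at the transition state five reacting atoms, N1, C8, C3, C2 and O6, stand in a ring. Here is the reaction as drawn, with those atoms labelled: `C=CC[N+:1](=[CH2:8])[O-:6].C[C:2](C=O)=[CH2:3]>>C=CC[N:1]1[CH2:8][CH2:3][C@:2](C)(C=O)[O:6]1`. The step drawn here, read from left to right, is a 1,3-dipolar cycloaddition of a nitrone to an alkene.

What are the two molecules? On the left you have the nitrone `C=CC[N+:1](=[CH2:8])[O-:6]`. Its reacting part is a chain of three atoms: C8 is double-bonded to N1, and N1 is single-bonded to O6. N1 carries the formal positive charge and O6 the formal negative charge. What else sits on N1? An allyl group, whose own double bond stands outside the reacting atoms and is drawn unchanged in the product. C8 is a methylene end, with two hydrogens beside its bond to N1.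

The partner is the alkene `[CH2:3]=[C:2](C)C=O`. Its double bond joins C2 and C3. C3 is a methylene end as well. C2 bears a methyl group and a formyl group, so the formyl group sits directly on a reacting carbon. The carbon-oxygen double bond of that formyl group stands unchanged in the product.

Which bonds form? Two of them: C8-C3 joins the methylene end of the nitrone to the methylene end of the alkene, and O6-C2 joins the oxygen to the carbon that bears the methyl and formyl groups. And the double bonds you started with? C8-N1 drops to a single bond, and C3-C2 drops to a single bond. N1-O6 is drawn as a single bond on both sides. N1 and O6 are both drawn neutral in the product.

What do you end up with? The product is `C=CC[N:1]1[CH2:8][CH2:3][C@:2](C)(C=O)[O:6]1`, with a ring of five atoms running N1, C8, C3, C2, O6 and back to N1. The allyl group stays on N1, C8 and C3 are now neighbouring methylene groups, and C2 has four different neighbours: O6, C3, the methyl group and the formyl group. The transition state of this step is endo, with the carbonyl of the formyl group s-cis to the C2-C3 double bond.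

Energies are electronic, at B3LYP-D3(BJ)/def2-SVP in the gas phase, counted from the complex of the two partners; how far a bond has come means the share made of its change in Wiberg bond order between the path's two ends. This step's barrier is 8.3 kcal/mol and its reaction energy -20.7 kcal/mol. At the saddle point C8-C3 measures 2.06 Å (bond order 0.46) and O6-C2 measures 2.38 Å (bond order 0.19). There the two forming bonds have come 33% of their way on the mean; in its class, 415 steps computed alike, the median is 39% and eight of ten lie between 30% and 42%: this step lies inside that span. Halved at the median of their reaction energies, -20.9 kcal/mol, these steps show a median of 37% at the saddle points of the more downhill half and of 41% in the other half: in this class the bonds have come less far at the saddle points of the more downhill steps; this step is of the less downhill half. Three classes computed alike, in the order of their median reaction energies, each with that median and with the median of how far the bonds have come at its saddle points: a 1,3-dipolar cycloaddition of an azomethine ylide to an alkyne, 123 steps: -67.2 kcal/mol, 21%; this step's class, 415 steps: -20.9 kcal/mol, 39%; a loss of carbon monoxide from a pyrrole-2,3-dione to an imidoylketene, 49 steps: +39.7 kcal/mol, 75%. In this step's class the bonds have come within 9 points of the class's median in eight of ten or more of the steps: so much to allow for on a next step of the class; less far the more downhill that next step is. At the more reliable ωB97M-V/def2-TZVP the median reaction energy for the loss of carbon monoxide from a pyrrole-2,3-dione to an imidoylketene would be about +31 kcal/mol in place of +39.7 kcal/mol.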